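Take the ring of atoms in which the bonds change, and read it off the reaction as drawn: `FC(F)(F)[C:9]([S:4][CH2:1][CH:5]=[CH2:7])=[CH2:3]>>FC(F)(F)[C:9](=[S:4])[CH2:3][CH2:7][CH:5]=[CH2:1]`. At the transition state the reacting atoms form a ring of six atoms in the shape of a chair, and going round it you meet C3, C9, S4, C1, C5 and C7.

Where do those atoms stand in the reactant? Walk along it with me. C3 is a methylene end, double-bonded to C9. C9 carries the trifluoromethyl group and is bonded to the sulfur S4. S4 is bonded to the methylene C1, C1 is bonded to C5, and C5 is double-bonded to the methylene end C7. So you are looking at an open chain, with C3 at one terminus and C7 at the other.

Now the product: what is bonded to what there? C9 carries the trifluoromethyl group, and it is double-bonded to S4 and single-bonded to C3. C3 is bonded to C7, C7 is bonded to C5, and C5 is double-bonded to C1.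

Set the two drawings side by side and read off the changes. What is new? C3-C7 forms, joining the two termini of the chain. What is lost? S4-C1 breaks. The other four bonds change their order. C9-S4 rises to a double bond, and C1-C5 rises to a double bond. C3-C9 drops to a single bond, and C5-C7 drops to a single bond.

Look at what that does to the atoms. S4 starts with two single bonds, to C9 and C1, and ends with one double bond, to C9. C7 is a methylene end in the reactant and an inner methylene in the product, and C1 is the reverse. The trifluoromethyl group on C9 keeps its bonds throughout. All these changes belong to the same step.

How high is the saddle point of this step? Each number in a solvent rests on single points at the gas-phase geometries, in electronic energy at B3LYP-D3(BJ)/def2-SVP, and is set against the gas phase; the barrier is counted from the minimum at the reactant end of the path; up to 0.5 kcal/mol counts as about the same. The calculation gives this step a barrier of 17.0 kcal/mol in the gas phase. In acetonitrile the conductor-like model lowers the barrier by 1.0 kcal/mol and SMD lowers it by 1.8 kcal/mol. In toluene the conductor-like model lowers the barrier by 0.5 kcal/mol and SMD lowers it by 1.1 kcal/mol: the first counts as about the same as in the gas phase. Between the two solvents in the conductor-like model the barrier differs by 0.5 kcal/mol, which counts as about the same. The charges are IAO charges. The labelled atoms are the carbons C1, C3, C5, C7 and C9 and the sulfur S4, and at them C3-C7 forms, S4-C1 breaks, C9-S4 and C1-C5 rise to double bonds, and C3-C9 and C5-C7 drop to single bonds. Signs aside, the labelled atoms bear 0.20 e less charge at the transition state than at the reactant end of the path. Take 100 steps computed alike whose labelled atoms bear over 0.10 e less charge, signs aside, at the transition state: acetonitrile in the conductor-like model lowers the barrier in 31 of them, leaves it about the same in 36 and raises it in 33; this step is among the 31 with the lower barrier; in SMD acetonitrile lowers this step's barrier.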